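Let us start with what is drawn on the board. One partner is `N[CH:7]=[O:5]`: its carbon C7 carries an amino group, one hydrogen and the doubly bonded oxygen O5. The other partner is `[CH2:9]=[CH:2][OH:1]`: a methylene end C9, doubly bonded to C2, and on C2 sits the hydroxyl oxygen O1 with its hydrogen H1. The product is `N[CH:7]([OH:5])[CH2:9][CH:2]=[O:1]`. Reading across the arrow, C7-C9 forms, O5-H1 forms and O1-H1 breaks. C9-C2 drops to a single bond, C2-O1 rises to a double bond, and C7-O5 drops to a single bond. Counting round, C7, C9, C2, O1, H1 and O5 close a ring of six atoms at the transition state.

What would one expect from these drawings alone? The forecaster reasoned that the amino group on C7 should feed into the carbonyl group and blunt C7 as an electrophile. It reasoned that the carbon-carbon bond should therefore be hard to make, so that the barrier should be pushed up. It thought the cyclic hydrogen transfer would help, since a full alkoxide charge would never build up. On the sequence, the forecaster argued that attack at C7 should first put negative character on O5, and that H1 would leave O1 only once O5 had become basic enough. The forecaster pictured a path in two stages, with a distinct second phase in which H1 would complete its move. The forecaster judged that a weak electrophile would need considerable carbon-carbon contact, so that the transition state should sit in the middle of the path.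

Now we walk the path, and we need two conventions. For the energies, unless something else is named, an energy here is an electronic energy at B3LYP-D3(BJ)/def2-SVP in the gas phase, and a barrier is counted from the complex of the two partners. For the bonds, bond orders are Wiberg bond orders in the IAO basis.

We begin at the reactant end and look at where H1 sits between its two oxygens and at the gap between the two carbons: at 1% of the stretch of the path in which the bonds change the electronic energy at B3LYP-D3(BJ)/def2-SVP in the gas phase is 10.5 kcal/mol above the complex of the two partners, with C7-C9 at 2.58 Å (bond order 0.05), O5-H1 at 1.60 Å (0.14), O1-H1 at 0.99 Å (0.72).

Next we ask how high the top of the path lies. The calculation gives a 27.9 kcal/mol barrier in electronic energy above the complex of the two partners at B3LYP-D3(BJ)/def2-SVP in the gas phase. On the same geometries the calculation gives a 31.4 kcal/mol barrier in electronic energy above the complex of the two partners at ωB97M-V/def2-TZVP//B3LYP-D3(BJ)/def2-SVP in the gas phase. On the height, the blind forecast of 27.0 kcal/mol for the barrier in electronic energy above the complex of the two partners at B3LYP-D3(BJ)/def2-SVP in the gas phase came out 0.9 kcal/mol too low, which counts as a hit.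

Where along the stretch does that top come? The calculation says that the transition state comes at 42% of the stretch of the path in which the bonds change. On its position, the blind forecast that the transition state would be central holds: judged by how far the bond changes have come, the transition state is central.

What do the three bonds look like at the top? According to the calculation, O1-H1 and O5-H1 are about equally far along at the transition state, and at the transition state, O5-H1 is further along than C7-C9. On the sequence along the whole path, the blind forecast that C7-C9 would change before O1-H1 along the path stays open: the calculation does not settle it. On the shape of the path, the forecast that the path would run in two stages does not hold: the path has a single stage.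

Finally we go to the product end and look at the same three contacts again, the new carbon-carbon link and the hydrogen on its new oxygen: at 97% of the stretch of the path in which the bonds change the electronic energy at B3LYP-D3(BJ)/def2-SVP in the gas phase is 10.2 kcal/mol above the complex of the two partners, with C7-C9 at 1.61 Å (bond order 0.90), O5-H1 at 0.97 Å (0.78), O1-H1 at 1.75 Å (0.09).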